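A: How far does the barrier of this step depend on the level of theory, once the structures are fixed?

B: Begin with the bonds, and read them off `CC(=O)O/[CH:4]=[CH:5]/[CH:3]=[CH2:7].C[C:8](C)=[CH:6][N+](=O)[O-]>>CC(=O)O[C@H:4]1[CH:5]=[CH:3][CH2:7][C@@H:6]([N+](=O)[O-])[C:8]1(C)C`. C7-C6 forms, C4-C8 forms, C7-C3 drops to a single bond, C5-C4 drops to a single bond and C6-C8 drops to a single bond, while C3-C5 rises to a double bond. The step drawn here, read from left to right, is a Diels-Alder reaction. The acetoxy group stands on C4, the two methyl groups stand on C8 and the nitro group stands on C6. All three of these carbons belong to the ring of the drawn product, a ring of six carbons. At the saddle point the reacting atoms form a ring of six atoms, and its shape is endo.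

The saddle point and the minima on both sides were optimised at B3LYP-D3(BJ)/def2-SVP in gas phase. Every other level in this answer is a single point on those geometries. That leaves three open questions. How high is the barrier at the geometry's own level? What is the reaction energy there? And how large is the shift in the barrier at each other level?

Unless something else is named, barriers are counted from the separated molecules and given in electronic energy, in the gas phase, at B3LYP-D3(BJ)/def2-SVP. For the height of the saddle point, the calculation has a barrier of 14.2 kcal/mol at B3LYP-D3(BJ)/def2-SVP in the gas phase, in electronic energy, above the separated molecules. Between the two ends of the step, it has a reaction energy of -43.6 kcal/mol at B3LYP-D3(BJ)/def2-SVP in the gas phase, in electronic energy, between the separate, relaxed molecules of the two sides.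

Now take the pair of levels that share one basis set, a basis set other than that of the geometry. What does the barrier come to at the one printed without the dispersion term in its name? The answer is a barrier of 27.9 kcal/mol at B3LYP/6-31G(d)//B3LYP-D3(BJ)/def2-SVP in the gas phase, in electronic energy, above the separated molecules. Beside it stands a reaction energy of -30.7 kcal/mol at B3LYP/6-31G(d)//B3LYP-D3(BJ)/def2-SVP in the gas phase, in electronic energy, between the separate, relaxed molecules of the two sides. In electronic energy in the gas phase, the change from B3LYP-D3(BJ)/def2-SVP to B3LYP/6-31G(d)//B3LYP-D3(BJ)/def2-SVP raises the barrier, counted from the separated molecules, by 13.7 kcal/mol.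

And its partner in that pair? Here the calculation arrives at a barrier of 14.3 kcal/mol at B3LYP-D3(BJ)/6-31G(d)//B3LYP-D3(BJ)/def2-SVP in the gas phase, in electronic energy, above the separated molecules. The two ends of the step are then separated by a reaction energy of -43.2 kcal/mol at B3LYP-D3(BJ)/6-31G(d)//B3LYP-D3(BJ)/def2-SVP in the gas phase, in electronic energy, between the separate, relaxed molecules of the two sides. In electronic energy in the gas phase, the change from B3LYP-D3(BJ)/def2-SVP to B3LYP-D3(BJ)/6-31G(d)//B3LYP-D3(BJ)/def2-SVP moves the barrier, counted from the separated molecules, by 0.1 kcal/mol: the two values count as about the same.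

Two further levels remain, each with a functional of its own. The one that keeps the basis set of the geometry comes out with a barrier of 18.2 kcal/mol at ωB97X-D/def2-SVP//B3LYP-D3(BJ)/def2-SVP in the gas phase, in electronic energy, above the separated molecules. For the whole step it has a reaction energy of -51.9 kcal/mol at ωB97X-D/def2-SVP//B3LYP-D3(BJ)/def2-SVP in the gas phase, in electronic energy, between the separate, relaxed molecules of the two sides. In electronic energy in the gas phase, the change from B3LYP-D3(BJ)/def2-SVP to ωB97X-D/def2-SVP//B3LYP-D3(BJ)/def2-SVP raises the barrier, counted from the separated molecules, by 4.0 kcal/mol.

The last level brings a basis set of its own as well, and it yields a barrier of 21.3 kcal/mol at ωB97M-V/def2-TZVP//B3LYP-D3(BJ)/def2-SVP in the gas phase, in electronic energy, above the separated molecules. For the whole step it has a reaction energy of -46.7 kcal/mol at ωB97M-V/def2-TZVP//B3LYP-D3(BJ)/def2-SVP in the gas phase, in electronic energy, between the separate, relaxed molecules of the two sides. In electronic energy in the gas phase, the change from B3LYP-D3(BJ)/def2-SVP to ωB97M-V/def2-TZVP//B3LYP-D3(BJ)/def2-SVP raises the barrier, counted from the separated molecules, by 7.1 kcal/mol.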